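`C[NH:8]O.O=[C:9](O)[CH3:1]`

The nitrogen N8 of methylhydroxylamine carries a methyl group, a hydroxyl group and the hydrogen H8, and the carbonyl carbon C9 of acetic acid carries a doubly bonded oxygen, a hydroxyl group and the methyl carbon C1, as drawn in `C[NH:8]O.O=[C:9](O)[CH3:1]>>C[N:8](O)[C:9](=O)O.[CH4:1]`. A class here gathers steps in which the same bonds change; in this step a carbon-hydrogen bond forms, a carbon-nitrogen bond forms, a carbon-carbon bond breaks and a hydrogen-nitrogen bond breaks; its fellow members are steps that start from two molecules, from a public data set, recomputed here. Membership goes by the changing bonds and by which of them share an atom, not by what else the molecules bear; the largest member has 10 non-hydrogen atoms. Two bonds break: N8-H8 in methylhydroxylamine and C1-C9 in acetic acid. Two bonds form in the same step: H8-C1, which joins the hydrogen from nitrogen to the methyl carbon of the acid, and N8-C9, which joins that nitrogen to the carbonyl carbon. C1 enters the step with three hydrogens of its own, and N8 holds H8 as its only hydrogen. At the saddle point the reacting atoms N8, H8, C1 and C9 form a ring of four atoms. New in `C[N:8](O)[C:9](=O)O` is the N8-C9 bond: N8 now bears the methyl group, the hydroxyl group and C9, and C9 bears N8, the doubly bonded oxygen and a hydroxyl group. The other product, `[CH4:1]`, is methane, with H8 as the fourth hydrogen on C1. Counted from the separated molecules: electronic energies, gas phase, geometries from B3LYP-D3(BJ)/def2-SVP throughout. From M06-2X/def2-TZVP to ωB97M-V/def2-TZVP this step's barrier goes from 71.0 kcal/mol to 71.7 kcal/mol: by +0.7 kcal/mol. That move has a median of +0.6 kcal/mol in its class (90 steps computed alike) and runs from +0.1 kcal/mol to +1.1 kcal/mol in eight of ten: this step lies inside that span. For a next step of this class computed alike, add the class's median to its barrier at M06-2X/def2-TZVP and allow 0.5 kcal/mol either way for the barrier at ωB97M-V/def2-TZVP: eight of ten or more of the counted steps lay inside. With nothing added this step's barriers at M06-2X/def2-TZVP and at ωB97M-V/def2-TZVP lie 0.7 kcal/mol apart; adding the median gives 71.6 kcal/mol and leaves 0.1 kcal/mol: within the allowance. This step is one of the 90 steps counted.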